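Let us start with what the drawing offers, the groups on and next to the reacting atoms: `Fc1ccccc1[C:6]#[CH:1].C[S:9][OH:8]>>C[S@:9]([C:6](c1ccccc1F)=[CH2:1])=[O:8]`. On the left, C6 carries the aromatic ring, with the fluorine on the ring carbon next to the one bonded to C6. C1 is the open end of the alkyne and has its own hydrogen. In the partner, S9 carries a methyl group and O8, and O8 carries H8. Across the arrow, C1-H8 and C6-S9 form, and O8-H8 breaks.

As drawn, from left to right, this step is a syn addition of a sulfenic acid to an alkyne over five centres, giving the vinyl sulfoxide.

What do we mean when we say "the barrier" of this step? How high is it in each kind of energy, at each level, in each medium we have on the board?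

For all that comes next, unless the sentence names something else, read every energy as electronic energy at ωB97M-V/def2-TZVP on geometries from B3LYP-D3(BJ)/def2-SVP in the gas phase and every barrier as measured from the separated molecules. In the calculation, the saddle point stands at a 12.9 kcal/mol barrier in electronic energy above the separated molecules at ωB97M-V/def2-TZVP//B3LYP-D3(BJ)/def2-SVP in the gas phase. Zero-point energy brings us to an 11.0 kcal/mol barrier in electronic energy with zero-point energy above the separated molecules at ωB97M-V/def2-TZVP//B3LYP-D3(BJ)/def2-SVP in the gas phase. Enthalpy is the next column, and there we write a 10.5 kcal/mol barrier in enthalpy above the separated molecules at ωB97M-V/def2-TZVP//B3LYP-D3(BJ)/def2-SVP in the gas phase.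

The free energy of activation is the difference in Gibbs free energy between the transition state and the reactants, the quantity that enters the rate constant in transition state theory. The harmonic treatment brings us to a 22.8 kcal/mol barrier in free energy (harmonic, 1 atm) above the separated molecules at ωB97M-V/def2-TZVP//B3LYP-D3(BJ)/def2-SVP in the gas phase. With the low modes treated differently, we write a 23.9 kcal/mol barrier in free energy (low modes after Grimme, 1 atm) above the separated molecules at ωB97M-V/def2-TZVP//B3LYP-D3(BJ)/def2-SVP in the gas phase. Changing the standard state, the harmonic column reads as a 20.9 kcal/mol barrier in free energy (harmonic, 1 M) above the separated molecules at ωB97M-V/def2-TZVP//B3LYP-D3(BJ)/def2-SVP in the gas phase. The low-mode column at that standard state comes to a 22.0 kcal/mol barrier in free energy (low modes after Grimme, 1 M) above the separated molecules at ωB97M-V/def2-TZVP//B3LYP-D3(BJ)/def2-SVP in the gas phase.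

Next we leave the structures alone and change the level. With the saddle point and the minima on both sides kept as optimised at B3LYP-D3(BJ)/def2-SVP, the barrier in electronic energy above the separated molecules in the gas phase comes to 5.8 kcal/mol at B3LYP-D3(BJ)/def2-SVP, 5.8 kcal/mol at B3LYP-D3(BJ)/6-31G(d), 3.8 kcal/mol at PBE0-D3(BJ)/def2-SVP, 15.0 kcal/mol at ωB97X-D/6-311+G(d,p) and 12.9 kcal/mol at ωB97M-V/def2-TZVP. We take the comparisons one at a time. The basis set alone comes to the board now: set against B3LYP-D3(BJ)/def2-SVP, B3LYP-D3(BJ)/6-31G(d)//B3LYP-D3(BJ)/def2-SVP moves the barrier, counted from the separated molecules, by 0.0 kcal/mol: the two values count as about the same; both barriers are in electronic energy in the gas phase. Then a change of functional on the same basis: set against B3LYP-D3(BJ)/def2-SVP, PBE0-D3(BJ)/def2-SVP//B3LYP-D3(BJ)/def2-SVP lowers the barrier, counted from the separated molecules, by 2.0 kcal/mol; both barriers are in electronic energy in the gas phase. Then functional and basis both: set against B3LYP-D3(BJ)/def2-SVP, ωB97X-D/6-311+G(d,p)//B3LYP-D3(BJ)/def2-SVP raises the barrier, counted from the separated molecules, by 9.2 kcal/mol; both barriers are in electronic energy in the gas phase.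

Last, we surround the molecules with a continuum. Going from the gas phase to a conductor-like polarizable continuum model of toluene at B3LYP-D3(BJ)/def2-SVP, in electronic energy, raises the barrier, counted from the separated molecules, by 1.9 kcal/mol. With the second model for that solvent, going from the gas phase to the SMD (solvation model based on density) continuum model of toluene at B3LYP-D3(BJ)/def2-SVP, in electronic energy, raises the barrier, counted from the separated molecules, by 1.7 kcal/mol. For the other solvent on the board, going from the gas phase to a conductor-like polarizable continuum model of acetonitrile at B3LYP-D3(BJ)/def2-SVP, in electronic energy, raises the barrier, counted from the separated molecules, by 3.3 kcal/mol. Its second model completes the column: going from the gas phase to the SMD (solvation model based on density) continuum model of acetonitrile at B3LYP-D3(BJ)/def2-SVP, in electronic energy, raises the barrier, counted from the separated molecules, by 3.1 kcal/mol.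

Where does the step lead? The path ends in `C=C(c1ccccc1F)[S@@](C)=O`. The step shows a -17.8 kcal/mol reaction energy in electronic energy between the minima at the two ends of the path at B3LYP-D3(BJ)/def2-SVP in the gas phase. It also shows a -25.0 kcal/mol reaction energy in electronic energy between the minima at the two ends of the path at ωB97M-V/def2-TZVP//B3LYP-D3(BJ)/def2-SVP in the gas phase.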